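Bonds to make and break, straight off the drawn reaction: `COC(=O)[N-:2]/[N+:5](C)=[N:8]/C.C[C:6]#[CH:9]>>COC(=O)[N:2]1[N:5](C)[N:8](C)[C:6](C)=[CH:9]1`. Two bonds form, N8-C6 and N2-C9. Nothing breaks outright. N8-N5 drops to a single bond and C6-C9 drops to a double bond. Counting bonds as drawn, the nitrogen chain gives up its double bond, the alkyne gives up one of its three bonds, and two new single bonds take their place.

Now the partners, atom by atom. `C/[N:8]=[N+:5](\C)[N-:2]C(=O)OC` is a chain of three nitrogens, N2, N5 and N8. N2 carries the methoxycarbonyl group and the formal negative charge. N5, the middle atom, carries a methyl group and the formal positive charge, and it is double-bonded to N8, which has a methyl group of its own. `[CH:9]#[C:6]C` is propyne: C6 carries the methyl group, C9 carries the hydrogen, and the two share the triple bond.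

Note for later, the pairing. The two ends of the chain, N2 and N8, are the atoms that take new bonds, and N5 takes none. N8 bonds to C6, the carbon with the methyl group, and N2 bonds to C9, the carbon with the hydrogen. Swap the pairing and the methyl-bearing carbon ends up bonded to N2, which is a regioisomer and a different reaction from this one.

The end point is `COC(=O)[N:2]1[CH:9]=[C:6](C)[N:8](C)[N:5]1C`, with a five-membered ring of three nitrogens and two carbons. C6-C9 is now the ring's one double bond, the formal charges on N2 and N5 are gone, and each methyl group and the methoxycarbonyl group stays on its original atom. The remaining nitrogen-nitrogen bond is drawn single on both sides.

How high is the barrier to this ring?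

No structure was relaxed in a solvent: each number there rests on single points at the gas-phase geometries and is set against the gas phase; energies are electronic, at B3LYP-D3(BJ)/def2-SVP, the barrier counted from the complex of the two partners; 0.5 kcal/mol or less counts as about the same. For this step the calculation arrives at a barrier of 15.1 kcal/mol in the gas phase. In acetonitrile the conductor-like model raises the barrier by 2.4 kcal/mol and SMD raises it by 2.1 kcal/mol. In toluene the conductor-like model raises the barrier by 1.3 kcal/mol and SMD raises it by 0.9 kcal/mol. Of the two solvents in the conductor-like model, acetonitrile gives the higher barrier, by 1.1 kcal/mol. The charges are IAO charges. The labelled atoms are N2, N5 and N8 of the nitrogen chain and C6 and C9 of the triple bond, and at them N8-C6 and N2-C9 form, N8-N5 drops to a single bond and C6-C9 drops to a double bond. The labelled atoms bear 0.28 e less charge, whatever its sign, at the transition state than at the reactant end of the path. In every 100 steps computed alike whose labelled atoms bear over 0.10 e less charge, signs aside, at the transition state, acetonitrile in the conductor-like model lowers the barrier in 31, raises it in 34 and leaves it about the same in 35: this step belongs to the 34 with the higher barrier; in SMD acetonitrile raises this step's barrier.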